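`CC(=O)[C:6](C)=[N+:4]=[N-:9].C1COC([C:5]#[CH:2])O1`

The diazo partner in this series is `CC(=O)[C:6](C)=[N+:4]=[N-:9]`, the same molecule in all four members. Its carbon C6 carries a methyl group and an acetyl group. C6 is joined by a double bond to N4, and N4 is joined to the terminal nitrogen N9. As drawn, N4 bears the formal positive charge and N9 the formal negative charge. The other partner is a terminal alkyne, with one hydrogen on C2 and a group on C5. For one member, the reaction as drawn is `CC(=O)[C:6](C)=[N+:4]=[N-:9].C1COC([C:5]#[CH:2])O1>>CC(=O)[C@:6]1(C)[N:4]=[N:9][C:5](C2OCCO2)=[CH:2]1`.

Two bonds form in every member, C6-C2 and N9-C5, and the atoms C6, N4, N9, C5 and C2 close a ring of five atoms. In the drawn product C6 keeps its methyl and acetyl groups, and C2 keeps its hydrogen. C6-N4 drops to a single bond, and the ring holds one double bond between N4 and N9 and another between C5 and C2.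

The members differ in the group on C5, which ends up on the ring carbon bonded to N9. The four alkynes are `[CH:2]#[C:5]C1OCCO1`, `[CH:2]#[C:5]C(F)F`, `[CH:2]#[C:5]c1ccncc1` and `[CH:2]#[C:5]CC(=O)OC`. In each of them the group is bonded to C5 through a carbon atom, and what differs is what that carbon carries. In the 1,3-dioxolan-2-yl member it bears two ring oxygens and one hydrogen. In the difluoromethyl member it bears two fluorines and one hydrogen. These two members form a pair, each with two heteroatoms on the carbon attached to C5. The 4-pyridyl member stands apart: C5 is bonded to a carbon of a six-membered ring, and the ring nitrogen lies opposite that carbon. In the (methoxycarbonyl)methyl member the carbon on C5 is a methylene group, and the ester group is attached to that methylene carbon.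

The forecaster reasoned that the ranking would depend on how the group on C5 shapes the alkyne. The forecaster argued that the diazo carbon would act as the nucleophilic end and push electron density toward C5. A group able to accept that density should lower the barrier. The 4-pyridyl group was expected to give the lowest barrier, because its conjugated, electron-poor ring should delocalize that charge. The difluoromethyl group should come second, because its two fluorines would pull inductively. The 1,3-dioxolan-2-yl group was expected third, because its two oxygens should withdraw more weakly than two fluorines. The (methoxycarbonyl)methyl group was expected to give the highest barrier, because its distant ester should leave the alkyne close to a plain alkyl-substituted one.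

Now the energies. Unless something else is named, barriers are counted from the complex of the two partners and given in electronic energy, in the gas phase, at ωB97M-V/def2-TZVP//B3LYP-D3(BJ)/def2-SVP. The blind forecast that the barriers would rise in the order the 4-pyridyl member, the difluoromethyl member, the 1,3-dioxolan-2-yl member and the (methoxycarbonyl)methyl member does not hold: in rising order of the barrier in electronic energy above the complex of the two partners at ωB97M-V/def2-TZVP//B3LYP-D3(BJ)/def2-SVP in the gas phase: the difluoromethyl member, 17.7 kcal/mol; the 1,3-dioxolan-2-yl member, 20.3 kcal/mol, and the (methoxycarbonyl)methyl member, 21.1 kcal/mol, and the 4-pyridyl member, 21.2 kcal/mol, about the same. Across the four members the calculation spans a range of 3.5 kcal/mol between the lowest and the highest value of the barrier in electronic energy above the complex of the two partners at ωB97M-V/def2-TZVP//B3LYP-D3(BJ)/def2-SVP in the gas phase in the series. The energies taken directly on the optimised structures span a range of 3.0 kcal/mol between the lowest and the highest value of the barrier in electronic energy above the complex of the two partners at B3LYP-D3(BJ)/def2-SVP in the gas phase in the series.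

Which reaction energy belongs to each member? Closing the ring yields a reaction energy of -48.3 kcal/mol in electronic energy between the minima at the two ends of the path at ωB97M-V/def2-TZVP//B3LYP-D3(BJ)/def2-SVP in the gas phase for the difluoromethyl member. Beside it stands a reaction energy of -46.5 kcal/mol in electronic energy between the minima at the two ends of the path at ωB97M-V/def2-TZVP//B3LYP-D3(BJ)/def2-SVP in the gas phase for the 1,3-dioxolan-2-yl member. Then comes a reaction energy of -45.6 kcal/mol in electronic energy between the minima at the two ends of the path at ωB97M-V/def2-TZVP//B3LYP-D3(BJ)/def2-SVP in the gas phase for the (methoxycarbonyl)methyl member. The remaining alkyne gives a reaction energy of -45.0 kcal/mol in electronic energy between the minima at the two ends of the path at ωB97M-V/def2-TZVP//B3LYP-D3(BJ)/def2-SVP in the gas phase for the 4-pyridyl member.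

Next, the transition states. Bond orders are Wiberg bond orders in the IAO basis and charges are IAO charges, at B3LYP-D3(BJ)/def2-SVP. The transition state is early in all four members. On average the two forming bonds stand at 27% of their change in bond order at the transition state of the difluoromethyl member, and on average the two forming bonds stand at 28% of their change in bond order at the transition state of the 1,3-dioxolan-2-yl member. On average the two forming bonds stand at 28% of their change in bond order at the transition state of the (methoxycarbonyl)methyl member, and on average the two forming bonds stand at 28% of their change in bond order at the transition state of the 4-pyridyl member.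

The distances come next. In rising order of the length of C6-C2 at the transition state: the 4-pyridyl member, 2.12 Å; the difluoromethyl member, 2.19 Å, and the (methoxycarbonyl)methyl member, 2.20 Å, and the 1,3-dioxolan-2-yl member, 2.20 Å, about the same. The second forming bond gives its own order: in rising order of the length of N9-C5 at the transition state: the 1,3-dioxolan-2-yl member, 2.25 Å, and the (methoxycarbonyl)methyl member, 2.26 Å, and the difluoromethyl member, 2.28 Å, about the same; the 4-pyridyl member, 2.39 Å. How evenly do the two forming bonds change? In rising order of the synchronicity at the transition state: the 4-pyridyl member, 0.74; the difluoromethyl member, 0.86, and the 1,3-dioxolan-2-yl member, 0.89, and the (methoxycarbonyl)methyl member, 0.90, about the same. And the atom that carries the varied group? In rising order of the charge on C5 at the transition state: the difluoromethyl member, -0.10 e, and the 1,3-dioxolan-2-yl member, -0.09 e, about the same; the 4-pyridyl member, -0.06 e, and the (methoxycarbonyl)methyl member, -0.05 e, about the same.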